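The bonds to be made and broken are read off the labelled drawing: `C[N+:1](=[CH2:4])[N-:2]C(=O)C(F)(F)F.CC(=O)[C:7]#[CH:5]>>CC(=O)[C:7]1=[CH:5][CH2:4][N:1](C)[N:2]1C(=O)C(F)(F)F`. As drawn, from left to right, this step is a 1,3-dipolar cycloaddition of an azomethine imine to an alkyne.

Two bonds have to be made, C4-C5 and N2-C7. In the drawing, C4-N1 drops to a single bond and C5-C7 drops to a double bond. The molecule `[CH2:4]=[N+:1](C)[N-:2]C(=O)C(F)(F)F` carries its reacting atoms in a chain of three: C4, N1 and N2. C4 is a methylene end, doubly bonded to N1. N1 carries a methyl group and a formal positive charge. N2 carries the formal negative charge and a trifluoroacetyl group, attached through the carbonyl carbon. The partner, `[CH:5]#[C:7]C(C)=O`, is a terminal alkyne. C5 is its end carbon and carries one hydrogen, while C7 is the inner alkyne carbon and carries an acetyl group. The pairing as drawn joins the methylene end to the hydrogen-bearing alkyne carbon, and the negatively charged nitrogen to the acetyl-bearing one. The product is `CC(=O)[C:7]1=[CH:5][CH2:4][N:1](C)[N:2]1C(=O)C(F)(F)F`, with a five-membered ring of C4, C5, C7, N2 and N1. Neither nitrogen has a formal charge in this structure. C4 is now a methylene group between N1 and C5. C7 carries the acetyl group and is bonded to N2, which has the trifluoroacetyl group on it.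

The level is B3LYP-D3(BJ)/def2-SVP throughout, and the kind of energy is electronic; every structure stays as optimised in the gas phase; a solvent model changes the energy alone; as its zero a barrier has the separated molecules. From the gas phase to a conductor-like polarizable continuum model of acetonitrile this step's barrier goes from 6.9 kcal/mol to 9.6 kcal/mol; that makes a shift of +2.7 kcal/mol. With 187 steps of this class counted, the shift of the barrier has +3.1 kcal/mol as its median and +1.7 kcal/mol to +5.7 kcal/mol as the span of eight in ten; this step is one of the counted; it lies within that span. Turning to a further step of this class, its barrier in the gas phase plus 3.1 kcal/mol stands for the one in the conductor-like model of acetonitrile, the margin being 2.6 kcal/mol, the span's greatest distance from the median; the margin speaks of the shift alone and leaves open whether the continuum model is right; the margin of this class is larger than half of its median shift (2.6 kcal/mol against 3.1 kcal/mol): in eight of ten counted steps the barrier shifts the same way, by +1.7 kcal/mol at one end and +5.7 kcal/mol at the other. Taking this step as the case, 6.9 kcal/mol plus 3.1 kcal/mol is 10.0 kcal/mol, while the conductor-like model of acetonitrile gives 9.6 kcal/mol; the gap, 0.4 kcal/mol, lies inside the margin; with nothing added the gap would be 2.7 kcal/mol.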